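Which groups sit on the reacting atoms in `C[C:6]#[N+:9][N-:4][C:8](c1ccccc1Cl)=[CH2:7]>>C[C:6]1=[N:9][N:4]=[C:8](c2ccccc2Cl)[CH2:7]1`? C6 bears a methyl group. C7 is a methylene end with two hydrogens. C8, its neighbour, bears a phenyl ring with a chlorine ortho to the point of attachment.

As drawn, from left to right, this step is a 1,5-electrocyclisation of an N-vinyl nitrile imine.

How are these atoms joined in the reactant, `[CH2:7]=[C:8]([N-:4][N+:9]#[C:6]C)c1ccccc1Cl`? It is an open chain. C6 is triply bonded to N9, which carries a formal positive charge. N4 carries a formal negative charge and is singly bonded to N9 on one side and to C8 on the other. C8 is doubly bonded to C7.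

And what stands on the product side? The product, `CC1=NN=C(c2ccccc2Cl)C1`, is a five-membered ring with two adjacent nitrogen atoms.

Which bonds differ between the two sides? C6-C7 is the new bond, and it closes the ring. N4-C8 rises to a double bond, and C8-C7 drops to a single bond. C6-N9, triple in the reactant, is a double bond in the product. None of the drawn connections between atoms is gone.

What has become of the charges and of the methylene end? The formal charges on N9 and N4 are absent from the product, and C7 is a ring carbon bonded to both C6 and C8.

Reaction energies are differences between the reactant and the product, each at its lowest located minimum; both levels are run on one set of geometries, from B3LYP-D3(BJ)/def2-SVP; the energies are electronic, in the gas phase.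

This step's reaction energy reads -42.4 kcal/mol at B3LYP/def2-SVP and -43.6 kcal/mol at B3LYP-D3(BJ)/def2-SVP; the shift is -1.2 kcal/mol.

Over 133 counted steps of this class, the shift has its median at -1.5 kcal/mol; -2.1 kcal/mol to -0.7 kcal/mol holds eight of ten; this step, one of those counted, lies inside that span.

For a further step of this class, take 1.5 kcal/mol off its reaction energy at B3LYP/def2-SVP to estimate the one at B3LYP-D3(BJ)/def2-SVP, with a margin of 0.8 kcal/mol (how far the span above reaches from its median); the margin is on the shift between the two levels alone, not on how accurate either level is.

Applied to this step, the rule turns -42.4 kcal/mol into -43.9 kcal/mol (less 1.5 kcal/mol), where B3LYP-D3(BJ)/def2-SVP gives -43.6 kcal/mol, 0.3 kcal/mol away, inside the margin. On the same geometries the more reliable ωB97M-V/def2-TZVP gives this step a reaction energy of -52.9 kcal/mol.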